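`CC[C:3](=[O:1])/[CH:5]=[C:9](/C)[O:8][C:7](=O)CC#N`

Reading the groups off the drawing: an ethyl group sits on C3, a methyl group on C9, and a cyanoacetyl group on O8, the oxygen attached to C9: `CC[C:3](=[O:1])/[CH:5]=[C:9](/C)[O:8][C:7](=O)CC#N>>CC/[C:3]([O:1][C:7](=O)CC#N)=[CH:5]/[C:9](C)=[O:8]`.

As drawn, from left to right, this step is a 1,5-shift of an acyl group between the two oxygens of an enol ester of a 1,3-dicarbonyl compound.

The reactant, then. C3 is a ketone carbon: it carries the ethyl group, a double bond to O1 and a single bond to C5. C5 bears one hydrogen and a double bond to C9. C9 carries the methyl group and a single bond to O8, so this end of the chain is the enol part, with its oxygen acylated. O8 links C9 to C7. C7 is the ester carbon: it bears its own carbonyl oxygen and a methylene group, and that methylene group bears the cyano group. O1 and C7 share no bond in the reactant; the chain O1, C3, C5, C9, O8 joins them. Neither molecule contains a ring.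

Six bonds change. At C7, O1-C7 forms and O8-C7 breaks. The carbonyl oxygen on C7 and its methylene group stay as drawn. Along the chain, C3-C5 rises to a double bond and C9-O8 rises to a double bond, while O1-C3 drops to a single bond and C5-C9 drops to a single bond. In the product the ester oxygen is O1, on C3, which keeps its ethyl group. C9, with its methyl group, is now the ketone carbon, and C5 keeps its hydrogen.

Geometries from B3LYP-D3(BJ)/def2-SVP; on them electronic energies in the gas phase, barriers from the reactant at its lowest located minimum. From B3LYP-D3(BJ)/def2-SVP to ωB97M-V/def2-TZVP this step's barrier goes from 10.7 kcal/mol to 11.8 kcal/mol: by +1.1 kcal/mol. For that change the class's median is +1.8 kcal/mol over 160 steps computed alike; eight of ten lie between +1.0 kcal/mol and +2.9 kcal/mol; this step lies inside that span. For a next step of this class computed alike: add the class's median to the barrier at B3LYP-D3(BJ)/def2-SVP and allow for 1.1 kcal/mol: so near the sum came to the barrier at ωB97M-V/def2-TZVP in eight of ten or more of these steps. This step's own sum, 12.5 kcal/mol, misses its barrier at ωB97M-V/def2-TZVP by 0.7 kcal/mol: within the allowance.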